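In the nitrone `C=C/[CH:8]=[N+:1](/C)[O-:2]`, C8 carries a vinyl group and one hydrogen and is doubly bonded to N1. N1 carries a methyl group and O2, with a formal positive charge on N1 and a formal negative charge on O2. The second molecule, `CCS(=O)(=O)[C:5]#[N:4]`, is a sulfonyl cyanide: C5 is triply bonded to N4, and its other substituent is an ethylsulfonyl group, attached through sulfur. The reaction joins the ends of the two molecules: C8-N4 forms between the nitrone carbon and the cyano nitrogen, and O2-C5 forms between the nitrone oxygen and the cyano carbon. At the same atoms, C8-N1 drops to a single bond, and N4-C5 goes from a triple to a double bond. In the product `C=C[C@H:8]1[N:1](C)[O:2][C:5](S(=O)(=O)CC)=[N:4]1`, C8, N1, O2, C5 and N4 make up a new ring of five atoms. C8 now bears N1, N4, the vinyl group and its hydrogen; C5 bears O2, the ethylsulfonyl group and a double bond to N4. Neither N1 nor O2 carries a formal charge. This reaction's class has a card (a summary in numbers, counted over reactions of one class), which rests on 32 reactions of our own computing; each is, as drawn, a 1,3-dipolar cycloaddition of a nitrone to a nitrile; these reactions all pair a nitrone with a cyanoformate ester, a carbamoyl cyanide, a sulfonyl cyanide or an N,N-disubstituted cyanamide. At ωB97M-V/def2-TZVP//B3LYP-D3(BJ)/def2-SVP in the gas phase, all energies are electronic; a barrier counts from the separated molecules. The card's median barrier is 7.8 kcal/mol, and eight of ten of its barriers lie between 3.2 kcal/mol and 12.9 kcal/mol. The card checks itself: one member is left out and estimated by the median of the rest, and so each in turn; the mean miss is 3.6 kcal/mol, and 19% of the members are met within two kcal/mol. This reaction's own estimate, made without it, is 8.3 kcal/mol. This reaction's barrier from the calculation itself is 6.7 kcal/mol. The range of eight in ten of the card's barriers has this one inside it. The estimate missed by 1.6 kcal/mol, too high; that is smaller than the card's mean error of 3.6 kcal/mol. At the saddle point, for C8-N4 eight of ten of the card's reactions have 1.98 Å to 2.14 Å, the card estimates 2.06 Å, and the calculation gives 2.17 Å; for O2-C5 eight of ten of the card's reactions have 1.76 Å to 1.98 Å, the card estimates 1.83 Å, and the calculation gives 1.71 Å.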